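`Br/[C:2](=[CH:7]\COC[CH:9]=[CH2:6])[CH:4]=[CH2:8]`

Bromine sits on C2, which carries a double bond to C7 and a single bond to C4, the inner carbon of a vinyl group that ends at C8. C7 also bears a tether of methylene, oxygen and methylene, and the tether ends at C9, the inner carbon of a terminal alkene whose outer carbon is C6. The step as drawn is `Br/[C:2](=[CH:7]\COC[CH:9]=[CH2:6])[CH:4]=[CH2:8]>>Br[C:2]1=[CH:4][CH2:8][CH2:6][C@H:9]2COC[C@@H:7]21`. As drawn, from left to right, this step is an intramolecular Diels-Alder reaction. C7-C9 and C8-C6 are the two new bonds. C2-C4 rises to a double bond, C7-C2 drops to a single bond, C4-C8 drops to a single bond and C9-C6 drops to a single bond. The product holds a six-membered carbon ring fused to a five-membered ring containing the oxygen. The transition state on this path is trans.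

From these structures one would expect a conformational price. The forecaster reasoned that the diene must reach its s-cis form and that the tether must bring the alkene over the diene terminus. It expected this cost to come on top of the intrinsic barrier of the cycloaddition. The bromine on C2 was thought to be mildly electron-withdrawing and not strongly activating. An unactivated terminal alkene should offer no strong donor-acceptor pairing to ease the climb. The forecaster argued that the tether would still help through proximity and that closing a five-membered ring should be comfortable. For the overall energy, the forecaster reasoned that trading two pi bonds for two sigma bonds should be strongly exothermic. It judged a trans fusion of the two rings less relaxed than a cis fusion. The forecaster concluded that the exothermicity should be trimmed modestly for that.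

From here on, unless something else is named, an energy here is an electronic energy at ωB97M-V/def2-TZVP on geometries from B3LYP-D3(BJ)/def2-SVP in the gas phase and a barrier is counted from the reactant at its lowest located minimum. The calculation places the saddle point at a barrier of 26.7 kcal/mol in electronic energy above the reactant at its lowest located minimum at ωB97M-V/def2-TZVP//B3LYP-D3(BJ)/def2-SVP in the gas phase. As to the height of this saddle point, the blind forecast of 24.0 kcal/mol for the barrier in electronic energy above the reactant at its lowest located minimum at ωB97M-V/def2-TZVP//B3LYP-D3(BJ)/def2-SVP in the gas phase proved 2.7 kcal/mol too low.

The same structures can be taken through other levels. On the geometries optimised at B3LYP-D3(BJ)/def2-SVP, the saddle point's and those of the minima on both sides, the barrier in electronic energy above the reactant at its lowest located minimum in the gas phase comes to 22.3 kcal/mol at B3LYP-D3(BJ)/def2-SVP, 24.4 kcal/mol at B3LYP-D3(BJ)/def2-TZVP, 25.2 kcal/mol at ωB97X-D/def2-SVP and 26.7 kcal/mol at ωB97M-V/def2-TZVP. On the basis-set side, going from B3LYP-D3(BJ)/def2-SVP to B3LYP-D3(BJ)/def2-TZVP//B3LYP-D3(BJ)/def2-SVP, in electronic energy in the gas phase, raises the barrier, counted from the reactant at its lowest located minimum, by 2.1 kcal/mol. On the functional side, going from B3LYP-D3(BJ)/def2-SVP to ωB97X-D/def2-SVP//B3LYP-D3(BJ)/def2-SVP, in electronic energy in the gas phase, raises the barrier, counted from the reactant at its lowest located minimum, by 2.9 kcal/mol.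

Solvent comes last, in two media with two models each. Going from the gas phase to a conductor-like polarizable continuum model of acetonitrile at B3LYP-D3(BJ)/def2-SVP, in electronic energy, moves the barrier, counted from the reactant at its lowest located minimum, by 0.5 kcal/mol: the two values count as about the same. With the other model of that medium, going from the gas phase to the SMD (solvation model based on density) continuum model of acetonitrile at B3LYP-D3(BJ)/def2-SVP, in electronic energy, lowers the barrier, counted from the reactant at its lowest located minimum, by 1.2 kcal/mol. The second medium comes next: going from the gas phase to a conductor-like polarizable continuum model of toluene at B3LYP-D3(BJ)/def2-SVP, in electronic energy, moves the barrier, counted from the reactant at its lowest located minimum, by 0.2 kcal/mol: the two values count as about the same. Its other model completes the set: going from the gas phase to the SMD (solvation model based on density) continuum model of toluene at B3LYP-D3(BJ)/def2-SVP, in electronic energy, moves the barrier, counted from the reactant at its lowest located minimum, by 0.7 kcal/mol: the two values count as about the same.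

The step ends in the product. The path shows a reaction energy of -42.1 kcal/mol in electronic energy between the minima at the two ends of the path at ωB97M-V/def2-TZVP//B3LYP-D3(BJ)/def2-SVP in the gas phase. The starting level gives a reaction energy of -39.2 kcal/mol in electronic energy between the minima at the two ends of the path at B3LYP-D3(BJ)/def2-SVP in the gas phase. Beside these stands a reaction energy of -37.7 kcal/mol in electronic energy between the reactant and the product, each at its lowest located minimum at ωB97M-V/def2-TZVP//B3LYP-D3(BJ)/def2-SVP in the gas phase. The blind forecast of -37.0 kcal/mol for the reaction energy in electronic energy between the reactant and the product, each at its lowest located minimum at ωB97M-V/def2-TZVP//B3LYP-D3(BJ)/def2-SVP in the gas phase proved 0.7 kcal/mol too high, which counts as a hit.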